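Look at the two molecules as drawn, and start with `CNC(C)C[OH:6]`. Its hydroxyl group sits on a methylene carbon, and the next carbon carries a methyl group and a methylamino group. O6 is the hydroxyl oxygen, and it holds H6. What about the partner, `[NH:5]=[O:8]`? Its N5 carries one hydrogen and is double-bonded to O8.

What has to change on the way to `CNC(C)C[O:6][NH:5][OH:8]`? You need three things in the same step. The new bond N5-O6 forms. O6-H6 breaks, and the new bond O8-H6 forms. N5-O8 drops to a single bond. At the saddle point the reacting atoms N5, O6, H6 and O8 form a ring of four atoms.

This saddle point and the minima on both sides were optimised at B3LYP-D3(BJ)/def2-SVP, and every other level here is a single point on those geometries. That leaves two open questions for you. How high is the saddle point, and how far does the number differ from level to level?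

The level is B3LYP-D3(BJ)/def2-SVP in the gas phase and the energies are given in electronic energy, unless something else is named; a barrier is counted from the separated molecules. How high, then? The calculation gives a barrier of 39.1 kcal/mol in electronic energy above the separated molecules at B3LYP-D3(BJ)/def2-SVP in the gas phase.

Now take the dispersion term away from the level: what stands there? Single points on those geometries return a barrier of 42.7 kcal/mol in electronic energy above the separated molecules at B3LYP/def2-SVP//B3LYP-D3(BJ)/def2-SVP in the gas phase. What does the dispersion term do in this case? At B3LYP-D3(BJ)/def2-SVP, in electronic energy, the D3(BJ) dispersion term lowers the barrier, counted from the separated molecules, by 3.6 kcal/mol.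

Next, change both functional and basis set: what do you get with M06-2X/def2-TZVP? Single points on those geometries come out as a barrier of 45.2 kcal/mol in electronic energy above the separated molecules at M06-2X/def2-TZVP//B3LYP-D3(BJ)/def2-SVP in the gas phase. And the shift against the geometry's own level? Going from B3LYP-D3(BJ)/def2-SVP to M06-2X/def2-TZVP//B3LYP-D3(BJ)/def2-SVP, in electronic energy in the gas phase, raises the barrier, counted from the separated molecules, by 6.1 kcal/mol.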